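What do the structures show before anything is computed? The step as drawn is `Clc1ccccc1[N:1]=[N+:7]=[N-:5].C[C:2](C=O)=[CH2:8]>>C[C@@:2]1(C=O)[N:1](c2ccccc2Cl)[N:7]=[N:5][CH2:8]1`. N1 carries the aryl ring, with a chlorine on the ring carbon next to the one bonded to N1. N7 and N5 continue the azide chain. C2 bears a methyl group and the aldehyde group, and C8 is a bare methylene end. N1-C2 and N5-C8 form, and a ring of five atoms closes.

The step drawn here, read from left to right, is a 1,3-dipolar cycloaddition of an azide to an alkene.

What should such a step cost, judged from the drawing alone? The forecaster reasoned that the azide must bend and that the alkene must pyramidalize. The aldehyde group should lower the alkene's lowest unoccupied orbital and help. The chlorine should twist the aryl ring out of the azide plane and raise the barrier slightly. The forecaster reasoned that two sigma bonds would be gained at the cost of one pi bond of the alkene and one of the azide. The product ring should keep a nitrogen-nitrogen double bond. The forecaster expected an exothermic reaction on the electronic surface.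

Which energy can answer that? The level is ωB97M-V/def2-TZVP//B3LYP-D3(BJ)/def2-SVP in the gas phase, the energies are given in electronic energy and a barrier is counted from the separated molecules, unless something else is named. How high, then, is the saddle point? It stands at a barrier of 15.2 kcal/mol above the separated molecules, in electronic energy at ωB97M-V/def2-TZVP//B3LYP-D3(BJ)/def2-SVP in the gas phase. The blind forecast of 19.0 kcal/mol for the barrier in electronic energy above the separated molecules at ωB97M-V/def2-TZVP//B3LYP-D3(BJ)/def2-SVP in the gas phase lies 3.8 kcal/mol over the calculated value.

Is that one figure the whole cost? Zero-point energy is the vibrational energy that a molecule keeps even at absolute zero. The next kind of energy brings a barrier of 16.3 kcal/mol above the separated molecules, in electronic energy with zero-point energy at ωB97M-V/def2-TZVP//B3LYP-D3(BJ)/def2-SVP in the gas phase. Thermal terms come next, and the calculation has a barrier of 15.7 kcal/mol above the separated molecules, in enthalpy at ωB97M-V/def2-TZVP//B3LYP-D3(BJ)/def2-SVP in the gas phase. A sceptic then asks for the free energy, and here stands a barrier of 30.0 kcal/mol above the separated molecules, in free energy (harmonic, 1 atm) at ωB97M-V/def2-TZVP//B3LYP-D3(BJ)/def2-SVP in the gas phase. Does the treatment of the low modes matter? Handled after Grimme, they give a barrier of 30.4 kcal/mol above the separated molecules, in free energy (low modes after Grimme, 1 atm) at ωB97M-V/def2-TZVP//B3LYP-D3(BJ)/def2-SVP in the gas phase. And the standard state? The harmonic route yields a barrier of 28.1 kcal/mol above the separated molecules, in free energy (harmonic, 1 M) at ωB97M-V/def2-TZVP//B3LYP-D3(BJ)/def2-SVP in the gas phase, and the low-mode route yields a barrier of 28.5 kcal/mol above the separated molecules, in free energy (low modes after Grimme, 1 M) at ωB97M-V/def2-TZVP//B3LYP-D3(BJ)/def2-SVP in the gas phase.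

Does the figure depend on the method as well? On the geometries optimised at B3LYP-D3(BJ)/def2-SVP, the saddle point's and those of the minima on both sides, the barrier in electronic energy above the separated molecules in the gas phase comes to 9.0 kcal/mol at B3LYP-D3(BJ)/def2-SVP, 17.2 kcal/mol at B3LYP/6-31G(d), 13.2 kcal/mol at B3LYP-D3(BJ)/def2-TZVP, 14.1 kcal/mol at ωB97X-D/6-311+G(d,p) and 15.2 kcal/mol at ωB97M-V/def2-TZVP. How far does each stand from the level of the geometries? With B3LYP-D3(BJ)/def2-SVP as the reference, B3LYP/6-31G(d)//B3LYP-D3(BJ)/def2-SVP gives a barrier, counted from the separated molecules, that is 8.2 kcal/mol higher, in electronic energy in the gas phase. Next, with B3LYP-D3(BJ)/def2-SVP as the reference, B3LYP-D3(BJ)/def2-TZVP//B3LYP-D3(BJ)/def2-SVP gives a barrier, counted from the separated molecules, that is 4.2 kcal/mol higher, in electronic energy in the gas phase. Finally, with B3LYP-D3(BJ)/def2-SVP as the reference, ωB97X-D/6-311+G(d,p)//B3LYP-D3(BJ)/def2-SVP gives a barrier, counted from the separated molecules, that is 5.1 kcal/mol higher, in electronic energy in the gas phase.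

Where does the step lead? The path ends with a -20.1 kcal/mol reaction energy between the minima at the two ends of the path, in electronic energy at ωB97M-V/def2-TZVP//B3LYP-D3(BJ)/def2-SVP in the gas phase. The same minima give a -13.0 kcal/mol reaction energy between the minima at the two ends of the path, in electronic energy at B3LYP-D3(BJ)/def2-SVP in the gas phase. The step also has a -28.0 kcal/mol reaction energy between the separate, relaxed molecules of the two sides, in electronic energy at ωB97M-V/def2-TZVP//B3LYP-D3(BJ)/def2-SVP in the gas phase. The blind forecast of -21.0 kcal/mol for the reaction energy in electronic energy between the separate, relaxed molecules of the two sides at ωB97M-V/def2-TZVP//B3LYP-D3(BJ)/def2-SVP in the gas phase lies 7.0 kcal/mol over the calculated value.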